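I start with the first reaction, `C=[C:8]([O:13][C:3](C)=O)[CH2:6][CH3:9]>>[CH2:9]=[CH2:6].C[CH:3]=O.C=[C:8]=[O:13]`, and the second reaction, `[H]/N=[C:1](\C)[CH2:10]O[C:2](=O)[NH2:4]>>O=[C:2]1O[CH2:10]1.[H]/N=[C:1](\C)[NH2:4]`. Between the enol acetate that comes apart into three molecules and the carbamate that comes apart into two, which barrier stands higher in electronic energy, which stands higher in free energy, and do the two keep their places from the one kind of energy to the other?

Structures now, one at a time. The first reaction starts from one molecule, `C=[C:8]([O:13][C:3](C)=O)[CH2:6][CH3:9]`. I read it atom by atom. A terminal methylene group is double-bonded to C8. C8 carries two further groups: an ethyl group and an oxygen, O13. The ethyl group is C6, a methylene carbon, and then C9, a methyl carbon that holds H9 among its three hydrogens. O13 is bonded to C3, the carbonyl carbon of an acetyl group. I call the molecule an enol acetate: an acetate ester whose oxygen sits on a carbon of a double bond. I count ten bonds to hydrogen and eight heavy atoms.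

Three molecules stand on the right. `[CH2:9]=[CH2:6]` is ethene, built from C6 and C9. `C[CH:3]=O` is acetaldehyde, with the former H9 now on C3. `C=[C:8]=[O:13]` is ketene, with C8 double-bonded to the old methylene carbon on one side and to O13 on the other. A check of the atoms: two, three and three heavy atoms on the right make eight. Four, four and two hydrogens make ten. Nothing is missing.

Now I walk the bonds. H9 changes partners, from one carbon to another. C9-H9 breaks. C3-H9 forms. I find no other bond that forms in this step. The ethyl group comes off C8, and C6-C8 breaks. The acetyl group comes off the enol oxygen, and C3-O13 breaks. That makes three bonds that break and one that forms. Two bonds stay and change their drawn order. C6-C9 rises to a double bond. C8-O13 rises to a double bond. The carbonyl group at C3 stays a carbonyl group from left to right. The double bond from C8 to the methylene group stays too. At the transition state the reacting atoms form a ring of six atoms. I trace it: C3, H9, C9, C6, C8, O13, and back to C3. At the end there is an aldehyde group, a free ethene and a ketene, and the ester is gone.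

The second reaction also starts from one molecule, `[H]/N=[C:1](\C)[CH2:10]O[C:2](=O)[NH2:4]`. C1 is an imine carbon. It is double-bonded to a nitrogen that holds one hydrogen, and it carries a methyl group. C1 is also bonded to C10, a methylene carbon. C10 is bonded to an unlabelled oxygen, and that oxygen is bonded to C2. C2 is a carbonyl carbon and it carries N4, an amino nitrogen. Oxygen, carbonyl group and amino nitrogen make a carbamate. The imine sits one methylene group away from the ester oxygen. I count eight bonds to hydrogen and eight heavy atoms.

Two molecules stand on the right. `O=[C:2]1O[CH2:10]1` is a lactone with a ring of three atoms: C10, the oxygen and C2, with the carbonyl oxygen outside the ring. `[H]/N=[C:1](\C)[NH2:4]` is acetamidine: C1 keeps its methyl group and its imine nitrogen and now carries N4. The check again: four and four heavy atoms make eight, and two and six hydrogens make eight.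

The bonds next. C10-C2 forms, and it closes the ring of three atoms. C1-N4 forms. C10-C1 breaks. C2-N4 breaks. Two bonds form and two break. I read it as a swap: C10 and N4 trade places between C1 and C2. The ester oxygen keeps both of its bonds. Every hydrogen stays on the atom that held it on the left. At the transition state the reacting atoms form a ring of four atoms: C1, C10, C2, N4, and back to C1. At the end there is a lactone ring and an amidine, and the carbamate is gone.

Now the two drawings side by side. Each starts as one neutral molecule. Each has an ester oxygen bonded to a carbonyl carbon. Each has a double bond close to that oxygen: between two carbons in the first reaction, between carbon and nitrogen in the second. Each gives up one bond between two carbons. Each carbonyl carbon gives up a bond to a heteroatom: to oxygen in the first reaction, to nitrogen in the second. The differences are plain too. The first reaction ends in three molecules, the second in two. The first makes one new bond, the second two. The ring of reacting atoms in the first holds a hydrogen, and the ring in the second holds heavy atoms alone. The groups differ as well, an acetyl group and an ethyl group in the one, an amino group and an imine in the other.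

Reading the two drawings against each other, one or more of the bonds that form or break in the first reaction end at a hydrogen atom, in the second reaction none does; both start from one molecule and end as more than one; the two are paired because their electronic barriers lie within 5.0 kcal/mol, their heavy atoms within three, they share no molecule and are not of one class.

Each barrier is counted from the minimum at the reactant end of the path; all stand at ωB97M-V/def2-TZVP on geometries from B3LYP-D3(BJ)/def2-SVP in the gas phase.

Zero-point and thermal terms come from a frequency calculation at B3LYP-D3(BJ)/def2-SVP, at 298.15 K.

For the first reaction, in kcal/mol: 93.5 in electronic energy, 88.4 with zero-point energy, 88.7 as an enthalpy, 87.8 as a free energy (harmonic, 1 atm), 88.0 as a free energy (low modes after Grimme, 1 M).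

The second reaction's barrier in kcal/mol: electronic energy 92.4; with zero-point energy 89.9; enthalpy 89.6; free energy (harmonic, 1 atm) 90.7; free energy (low modes after Grimme, 1 M) 90.4.

Moving the standard state from 1 atm to 1 M leaves both free-energy barriers as they are: in each reaction one species goes in and one saddle point comes out.

Apart from the standard state, the last step moves the first reaction's barrier by +0.2 and the second's by -0.3 kcal/mol: the low modes' treatment after Grimme.

The first reaction's barrier is the higher by 1.1 kcal/mol in electronic energy and the lower by 2.4 kcal/mol in free energy (low modes after Grimme, 1 M): the two have changed places.

Zero-point energy gives -2.6, the step to enthalpy +0.6, the step to free energy -2.0 and the last step +0.5 kcal/mol to the first reaction's barrier less the second's: in sum -3.5 kcal/mol, from +1.1 kcal/mol in electronic energy to -2.4 kcal/mol in free energy (low modes after Grimme, 1 M); a plus raises the first reaction's barrier against the second's.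

The largest of the four parts is that of zero-point energy; among pairs of this kind (a hydrogen at the changing bonds in one reaction alone; both from one molecule to more than one) drawn as this one is, computed alike, in which one step leads at all, it is that step in 81 of every 100; what zero-point energy gives, the step to enthalpy takes back in part.

Adding zero-point energy moves the first reaction's barrier by -5.1 and the second reaction's by -2.5 kcal/mol: the first reaction's step is the lower by 2.6 kcal/mol.

In the ethyl group of the enol acetate, C9-H9 sits on the methyl carbon at the free end of the chain.

Above 2,500 cm-1 the first reaction has ten modes in the reactant and nine at the saddle point, the second eight and eight; in both the first count equals the number of bonds to hydrogen atoms; the first reaction has one such mode fewer at its saddle point and one bond to hydrogen that breaks, C9-H9; the second reaction has none fewer and none that breaks.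

Next I look at the bonds to hydrogen in both drawings and at everything else: the modes above 2,500 cm-1 move the first reaction's barrier by -3.9 and the second's by -0.1 kcal/mol: the first reaction's part is the lower by 3.8 kcal/mol; all other modes together move the first's by -1.2 and the second's by -2.4 kcal/mol.

Across my two drawings one atom of hydrogen changes partners, and in this pair, as in 82 of 100 of its kind, the lower zero-point step is that of the reaction with a hydrogen among the atoms whose bonds form or break; here every pair of the kind is counted, whichever step leads, and only the two zero-point steps are compared.

Stretches of bonds to hydrogen make up the modes above 2,500 cm-1; the first reaction's saddle point has one such stretch fewer than the reactant, that of the bond to hydrogen that breaks, and that stretch's zero-point energy comes off the barrier; the modes above 2,500 cm-1 put 3.8 kcal/mol between the two zero-point steps, and all other modes together take back 1.2 kcal/mol of it.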